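`c1cc(C2OCCO2)c[n:8]c1.[CH2:5]1[O:7][O:9]1`

How do the bonds N8-O7, O7-O9 and O7-C5 change in `c1cc(C2OCCO2)c[n:8]c1.[CH2:5]1[O:7][O:9]1>>c1cc(C2OCCO2)c[n+:8]([O-:7])c1.[CH2:5]=[O:9]`?

The step drawn here, read from left to right, is an oxidation of a pyridine at nitrogen to its N-oxide by a dioxirane.

Start with the new bond: N8-O7 forms. Two bonds break, O7-O9 and O7-C5, and both belong to the three-membered ring of the dioxirane, whose ring atoms are C5, O7 and O9. That ring opens, and O7 passes to N8.

Two molecules stand on the left. One is the pyridine, a six-membered ring of five carbons and N8. N8 is bonded to two ring carbons, each carrying one hydrogen, and bears no formal charge as drawn. One ring carbon away from N8, the ring bears a five-membered ring of three carbons and two oxygens, attached through the carbon that holds both oxygens. The other molecule is the dioxirane, in which C5 carries two hydrogens.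

Two molecules stand on the right as well. In the N-oxide, N8 has three neighbours, the two ring carbons and O7; N8 bears a formal positive charge and O7 a formal negative charge. The second product is formaldehyde, made up of C5, its two hydrogens and O9. O9-C5 rises to a double bond.

All energies are electronic energies in the gas phase; the geometries come from B3LYP-D3(BJ)/def2-SVP and stay the same at both levels; each reaction energy is taken between the separate, relaxed molecules of the two sides. At B3LYP-D3(BJ)/def2-SVP this step's reaction energy is -34.7 kcal/mol; at ωB97M-V/def2-TZVP it is -27.7 kcal/mol: the reaction energy shifts by +7.0 kcal/mol. Within the class, over 36 counted steps, the median shift is +6.8 kcal/mol and eight of ten fall between +6.2 kcal/mol and +7.7 kcal/mol; not among those counted, this step lies inside that span. Given a further step of the class, the estimate of the reaction energy at ωB97M-V/def2-TZVP is the value at B3LYP-D3(BJ)/def2-SVP plus 6.8 kcal/mol, give or take 0.9 kcal/mol, as far as that span reaches from the median; the margin is on the shift between the two levels alone, not on how accurate either level is. This step by the rule: -34.7 kcal/mol plus 6.8 kcal/mol comes to -27.9 kcal/mol; the value computed at ωB97M-V/def2-TZVP is -27.7 kcal/mol, a gap of 0.2 kcal/mol, inside the margin; taken over unchanged, the value at B3LYP-D3(BJ)/def2-SVP would lie 7.0 kcal/mol from the one at ωB97M-V/def2-TZVP.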